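Question: for the ring-forming addition of `[CH2-]/[N+](C)=C/C#N` to `C#CC1CC1`, follow the path from reactants to product and say where the transition state lies and how high the barrier is.

Answer. Begin at the reactant end, with both molecules still as drawn. With labels the three-atom partner is `C/[N+:7]([CH2-:8])=[CH:9]\C#N`. Its central atom N7 carries the formal positive charge and a methyl group. On one side of N7 stands the methylene carbon C8 with the formal negative charge. On the other side stands C9, which is drawn with a double bond to N7 and which bears the cyano group. The other partner is `C1CC1[C:5]#[CH:1]`, an alkyne. C1 is its terminal carbon and holds a hydrogen atom; C5 is its inner carbon and holds the cyclopropyl ring.

The product is `C[N:7]1[CH2:8][CH:1]=[C:5](C2CC2)[C@@H:9]1C#N`. Reading it against the reactants tells which bonds must change. C9-C5 forms and C8-C1 forms, so the cyano-bearing carbon ends up next to the cyclopropyl-bearing carbon. The atoms N7, C8, C1, C5 and C9 then make up a five-membered ring. The double bond N7-C9 drops to a single bond, and the triple bond C5-C1 drops to a double bond, which stays inside the ring. The formal charges on N7 and C8 are gone in the product, and C9 has become a stereocentre.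

Three questions are open. How many stages does the path have? Where along the bond changes does the transition state lie? How high is the barrier?

Two conventions are needed to read what comes next. For the bonds, bond orders are Wiberg bond orders in the IAO basis. For the energies, the level is B3LYP-D3(BJ)/def2-SVP in the gas phase and the energies are given in electronic energy, unless something else is named; a barrier is counted from the complex of the two partners.

On the number of stages, the path has a single stage.

Now walk along that path. The thing to look at near the reactant end is the pair of carbon-carbon contacts across the gap between the two molecules, namely how long each one is and what bond order it carries. In the calculation, at 2% of the stretch of the path in which the bonds change the electronic energy at B3LYP-D3(BJ)/def2-SVP in the gas phase is 3.3 kcal/mol above the complex of the two partners, with C9-C5 at 2.81 Å (bond order 0.05), C8-C1 at 2.71 Å (0.07).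

The next thing to look for is the top of the energy profile and its place within the bond changes. According to the computed path, the transition state comes at 29% of the stretch of the path in which the bonds change. As for its character, judged by how far the bond changes have come, the transition state is early.

The height of that top answers the third question. The path's own profile has a barrier in electronic energy above the complex of the two partners at B3LYP-D3(BJ)/def2-SVP in the gas phase that comes to 6.8 kcal/mol. A single-point energy on the same geometries yields a barrier in electronic energy above the complex of the two partners at ωB97M-V/def2-TZVP//B3LYP-D3(BJ)/def2-SVP in the gas phase that comes to 8.4 kcal/mol.

Beyond the top, how far along must one go to find each new bond at the midpoint of its change? For the bond at the cyano-bearing carbon, C9-C5 is half changed at 56% of the stretch of the path in which the bonds change. For the bond at the methylene carbon, C8-C1 is half changed at 45% of that stretch.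

One further point of the path lies between these two marks. The same two contacts and the energy are again what to read there. On the product side of the top, at 50% of the stretch of the path in which the bonds change the electronic energy at B3LYP-D3(BJ)/def2-SVP in the gas phase is 0.5 kcal/mol below the complex of the two partners, with C9-C5 at 2.31 Å (bond order 0.42), C8-C1 at 2.01 Å (0.62).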